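I start from the bonds in `CC(C)/[C:8](=[C:3](\C)[CH-:4][N+:9](C)=[CH2:7])[CH3:10]>>CC(C)[C:8](/[C:3](C)=[CH:4]\[N:9](C)[CH3:7])=[CH2:10]`: H10-C10 has to break and H10-C7 has to form. As drawn, from left to right, this step is a [1,6] shift of hydrogen from a methyl group, cis to the dipole on the far carbon of the vinyl group, to the methylene end of a vinyl azomethine ylide, giving an N-methyl-1-aminodiene.

Now I read the rest off the drawing. H10 is bonded to C10, a methyl carbon on C8. C7 is the methylene end, double-bonded to N9, which carries the positive charge. C4 carries the negative charge. C10-C8 rises to a double bond. C3-C4 rises to a double bond. C8-C3 drops to a single bond. N9-C7 drops to a single bond. The product carries no formal charges, and C7 ends up as a methyl carbon on N9.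

That settles the structures. The saddle point and the minima on both sides were optimised at B3LYP-D3(BJ)/def2-SVP, and each other level is a single point on those structures. Two questions are open. How high is the barrier for carrying H10 from C10 to C7? How far does that number differ from level to level?

Energies are given in electronic energy at B3LYP-D3(BJ)/def2-SVP in the gas phase and a barrier is counted from the reactant at its lowest located minimum, unless something else is named. The transfer of H10 faces a barrier of 3.7 kcal/mol at B3LYP-D3(BJ)/def2-SVP in the gas phase, in electronic energy, above the reactant at its lowest located minimum. I change the basis set next, which yields a barrier of 3.7 kcal/mol at B3LYP-D3(BJ)/6-31G(d)//B3LYP-D3(BJ)/def2-SVP in the gas phase, in electronic energy, above the reactant at its lowest located minimum. Now I change the functional and keep the basis set of the geometry, which yields a barrier of 2.2 kcal/mol at PBE0-D3(BJ)/def2-SVP//B3LYP-D3(BJ)/def2-SVP in the gas phase, in electronic energy, above the reactant at its lowest located minimum. The last level differs in functional and basis set both, and it yields a barrier of 6.5 kcal/mol at M06-2X/6-311+G(d,p)//B3LYP-D3(BJ)/def2-SVP in the gas phase, in electronic energy, above the reactant at its lowest located minimum.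

Now the two ends of the path, the product `C=C(/C(C)=C\N(C)C)C(C)C` against the reactant `C=[N+](C)[CH-]/C(C)=C(\C)C(C)C`. I start with a -22.3 kcal/mol reaction energy at B3LYP-D3(BJ)/def2-SVP in the gas phase, in electronic energy, between the reactant and the product, each at its lowest located minimum. The changed basis set comes with a -23.8 kcal/mol reaction energy at B3LYP-D3(BJ)/6-31G(d)//B3LYP-D3(BJ)/def2-SVP in the gas phase, in electronic energy, between the reactant and the product, each at its lowest located minimum. The changed functional comes with a -22.1 kcal/mol reaction energy at PBE0-D3(BJ)/def2-SVP//B3LYP-D3(BJ)/def2-SVP in the gas phase, in electronic energy, between the reactant and the product, each at its lowest located minimum. The last level comes with a -25.1 kcal/mol reaction energy at M06-2X/6-311+G(d,p)//B3LYP-D3(BJ)/def2-SVP in the gas phase, in electronic energy, between the reactant and the product, each at its lowest located minimum.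

Now I lay each barrier beside the one from the geometry's own level, in the same sequence. The changed basis set comes up again. Set against B3LYP-D3(BJ)/def2-SVP, B3LYP-D3(BJ)/6-31G(d)//B3LYP-D3(BJ)/def2-SVP moves the barrier, counted from the reactant at its lowest located minimum, by 0.0 kcal/mol: the two values count as about the same; both barriers are in electronic energy in the gas phase. I note that and go on to the changed functional. Set against B3LYP-D3(BJ)/def2-SVP, PBE0-D3(BJ)/def2-SVP//B3LYP-D3(BJ)/def2-SVP lowers the barrier, counted from the reactant at its lowest located minimum, by 1.5 kcal/mol; both barriers are in electronic energy in the gas phase. One level remains. Set against B3LYP-D3(BJ)/def2-SVP, M06-2X/6-311+G(d,p)//B3LYP-D3(BJ)/def2-SVP raises the barrier, counted from the reactant at its lowest located minimum, by 2.8 kcal/mol; both barriers are in electronic energy in the gas phase.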